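The ring of atoms in which the bonds change is assembled from two molecules, and the whole change as drawn is `CC(C)(C)OC(=O)[CH:9]=[N+:8]=[N-:7].N#C[C:5]#[C:3]C#N>>CC(C)(C)OC(=O)[C@H:9]1[N:8]=[N:7][C:3](C#N)=[C:5]1C#N`. The step drawn here, read from left to right, is a 1,3-dipolar cycloaddition of a diazo compound to an alkyne. At the saddle point the reacting atoms form a ring of five atoms: C9, N8, N7, C3 and C5.

The first molecule is tert-butyl diazoacetate, `CC(C)(C)OC(=O)[CH:9]=[N+:8]=[N-:7]`. Its reacting chain is three atoms long: C9, N8 and N7. C9 carries one hydrogen and the ester group, and it is double-bonded to N8. N8 bears the formal plus charge and is double-bonded to N7, the end atom, which bears the formal minus charge. The ester group sits directly on C9: its carbonyl carbon is bonded to C9, and its other oxygen carries the tert-butyl group. Neither nitrogen carries a substituent.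

The second molecule is dicyanoacetylene, `N#C[C:5]#[C:3]C#N`, a chain of four carbons capped by two nitrogens. Its reacting atoms are the two inner carbons, C5 and C3, joined by a triple bond. Each of them carries one cyano group, and the two groups are the same, so the alkyne is symmetrical as drawn and its two ends differ in nothing but their labels. Here C5 is the end that meets C9, and C3 is the end that meets N7.

Two bonds form in this step: the new bond C9-C5 joins carbon to carbon, and the new bond N7-C3 joins nitrogen to carbon. C9-N8 drops to a single bond. C5-C3 goes from the triple bond of the alkyne to the double bond of the product. N8-N7 is drawn double on both sides of the arrow. The formal charges on N8 and N7 are gone in the product, `CC(C)(C)OC(=O)[C@H:9]1[N:8]=[N:7][C:3](C#N)=[C:5]1C#N`, a neutral ring closed through C9, N8, N7, C3 and C5. In that ring C9 is a saturated carbon holding its hydrogen and the ester group, drawn with a defined configuration. C3 and C5 keep one cyano group each, at the two ends of their double bond.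

How far a bond has come means the share that it has made of its change in Wiberg bond order between the path's two ends; energies are electronic, at B3LYP-D3(BJ)/def2-SVP, in the gas phase, counted from the complex of the two partners. 15.6 kcal/mol is the barrier, -34.3 kcal/mol the reaction energy. The saddle point in numbers: C9-C5 2.15 Å (bond order 0.34) and N7-C3 2.34 Å (bond order 0.24). At the saddle point the two forming bonds have come 28% of their way on the mean; its class, 233 steps computed alike, has a median of 27%, with eight of ten from 23% to 30%: this step lies inside that span. Up to a reaction energy of -44.0 kcal/mol, their median, these steps make up the more downhill half, with saddle points at a median of 25%; the other half at 28%: in this class the bonds have come less far at the saddle points of the more downhill steps; this step is of the less downhill half. Beside two other classes computed alike, from the most downhill on, each with its median reaction energy and the median of how far the bonds have come at its saddle points: this step's own class, 233 steps: -44.0 kcal/mol, 27%; 165 steps of the kind a hetero-Diels-Alder reaction of a heterodiene with an alkene: -29.0 kcal/mol, 35%; 34 steps of the kind a Nazarov cyclisation: -2.8 kcal/mol, 45%. This step's reaction energy is better taken from ωB97M-V/def2-TZVP, which on the same geometries gives -42.4 kcal/mol. At ωB97M-V/def2-TZVP the median reaction energy for this step's class would be about -49 kcal/mol in place of -44.0 kcal/mol.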